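The forecaster could see the structures, the bonds that change and the setting of the calculation, and no number from it. The step before it is `[N-:4]=[N+:2]=[O:6].CC(C)[C:3]1=[CH:8]CCC1>>CC(C)[C@@:3]12CCC[C@@H:8]1[O:6][N:2]=[N:4]2`. As drawn, from left to right, this step is a 1,3-dipolar cycloaddition of nitrous oxide to an alkene. Partner A is `[N-:4]=[N+:2]=[O:6]`, which bears N2, N4 and O6, and partner B is `CC(C)[C:3]1=[CH:8]CCC1`, which bears C3 and C8.

Which atoms meet? In the product O6 is bonded to C8 and N4 is bonded to C3, so a ring of five atoms closes through N2. Two bonds form, O6-C8 and N4-C3. C3 carries the isopropyl group and C8 carries a hydrogen.

What should such a step cost? The forecaster reasoned that the dipole holds its pi system strongly and gains little from bond formation until the ring has advanced. It thought the isopropyl group and the ring would raise the cost of approach at C3. It reasoned that the polarization of the alkene would not suit N4 at that carbon. The forecaster concluded that the barrier would lie near the top of the range for additions of this family.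

What should the saddle point look like? The forecaster expected both forming bonds to be partly made and unequal. It expected N4-C3 to stay long at the substituted carbon, and it expected O6-C8 to be shorter at the methine carbon. It reasoned that the dipole would give up much before the new bonds repaid it. The forecaster concluded that the saddle point would sit midway along the path, in a central transition state.

Does anything stand between the two ends? The path has a single stage, and its saddle point has a single imaginary frequency of 416i cm-1.

How high is that saddle point? What follows is electronic energy at ωB97M-V/def2-TZVP on geometries from B3LYP-D3(BJ)/def2-SVP in the gas phase, with each barrier counted from the separated molecules, wherever nothing else is named. The calculation starts from a 21.6 kcal/mol barrier in electronic energy above the separated molecules at B3LYP-D3(BJ)/def2-SVP in the gas phase. Next comes a 27.4 kcal/mol barrier in electronic energy above the separated molecules at ωB97M-V/def2-TZVP//B3LYP-D3(BJ)/def2-SVP in the gas phase. The blind forecast of 30.0 kcal/mol for the barrier in electronic energy above the separated molecules at ωB97M-V/def2-TZVP//B3LYP-D3(BJ)/def2-SVP in the gas phase lies 2.6 kcal/mol over the calculated value.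

What does the climb consist of? The electronic distortion energy of partner B at B3LYP-D3(BJ)/def2-SVP in the gas phase, 10.0 kcal/mol, is smaller than that of partner A, 33.9 kcal/mol. Against that cost stands an electronic interaction energy of -22.2 kcal/mol between the two distorted partners at the transition state at B3LYP-D3(BJ)/def2-SVP in the gas phase. The whole step has a reaction energy that comes to -17.0 kcal/mol in electronic energy between the separate, relaxed molecules of the two sides at ωB97M-V/def2-TZVP//B3LYP-D3(BJ)/def2-SVP in the gas phase.

Where do the atoms stand at the saddle point? At the oxygen end the optimised structure has an O6-C8 distance of 2.12 Å at the transition state. The forecast of 2.05 Å for O6-C8 is 0.07 Å shorter than the calculated value and counts as a hit. At the nitrogen end it has an N4-C3 distance of 2.07 Å. The forecast of 2.30 Å for N4-C3 is 0.23 Å longer than the calculated value. The finished ring has an O6-C8 distance of 1.44 Å at the product end of the path and an N4-C3 distance of 1.49 Å.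

How do the electrons stand between the partners? By bond order is meant the Wiberg bond order in the IAO basis, by charge the IAO charge, at B3LYP-D3(BJ)/def2-SVP. The gap from the HOMO of partner B to the LUMO of partner A at B3LYP-D3(BJ)/def2-SVP, 5.8 eV, is smaller than the gap from the HOMO of partner A to the LUMO of partner B at B3LYP-D3(BJ)/def2-SVP, 10.0 eV. Charge crosses between the two molecules: partner B has given up 0.20 e of charge at the transition state, and partner A has taken up 0.20 e of charge at the transition state. On the alkene, C8 carries -0.17 e on C8 at the reactant end of the path and then -0.07 e on C8 at the transition state.

How far have the bonds come? The new contacts carry an O6-C8 bond order of 0.31 and an N4-C3 bond order of 0.39. The bonds already present in the partners stand at an O6-N2 bond order of 1.39, a C8-C3 bond order of 1.44 and an N4-N2 bond order of 2.09. The calculation assigns the two new contacts a synchronicity of 0.89 at the transition state. O6-C8 has made 33% of its change in bond order at the transition state, and N4-C3 has made 41% of its change in bond order. On average the two forming bonds stand at 37% of their change in bond order. The blind forecast that the transition state would be central does not hold: the transition state is early.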